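The 4-bromophenyl member is drawn as `Brc1ccc([S@:6]([S:8][CH3:9])=[O:7])cc1>>[CH2:9]=[S:8].Brc1ccc([S:6][OH:7])cc1`, and the 3,5-difluorophenyl member as `Fc1cc(F)cc([S@@:6]([S:8][CH3:9])=[O:7])c1>>[CH2:9]=[S:8].Fc1cc(F)cc([S:6][OH:7])c1`. The pair shown is made of two reactions of a single class: from left to right as drawn, a syn elimination of a thiosulfinate over five centres, giving a thiocarbonyl compound and a sulfenic acid each time.

The single change between the two structures is the aryl ring on S6: a 4-bromophenyl ring in the 4-bromophenyl member, a 3,5-difluorophenyl ring in the 3,5-difluorophenyl member. On the left-hand side of each reaction stands one molecule, a thiosulfinate in which S6 carries the aryl ring, the doubly bonded O7 and S8, while S8 carries the methyl carbon C9 with its hydrogen H9. On the right-hand side stand two molecules. One is the thiocarbonyl compound, made of C9 and S8 and identical in both members. The other is the sulfenic acid, in which S6 carries the aryl ring and O7, and O7 carries the former H9. In both reactions the right-hand side has a new H9-O7 bond. The H9-C9 bond breaks, and the S8-S6 bond breaks. C9-S8 rises to a double bond, and S6-O7 drops to a single bond. On each side the varied ring sits on S6, an atom whose bonds change, and is joined to it through one ring carbon. The bromine atom stands para to that carbon and the two fluorine atoms meta to it, further off from the atoms whose bonds change.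

One definition serves both members: right-hand side less left-hand side, taken between the separate, relaxed molecules of the two sides; at neither level is a structure relaxed again: reactants and products stand as optimised at B3LYP-D3(BJ)/def2-SVP; reaction energies are ranked with their signs, the more negative being the lower, and not ranked at 1.0 kcal/mol or less apart; what is compared throughout is the electronic reaction energy in the gas phase. Taken at B3LYP/def2-SVP, the reaction energy is 13.8 kcal/mol in the 4-bromophenyl member's case and 12.7 kcal/mol in the 3,5-difluorophenyl member's; the 3,5-difluorophenyl member's reaction energy is the lower of the two, by 1.1 kcal/mol. At B3LYP-D3(BJ)/def2-SVP the 4-bromophenyl member shows a reaction energy of 20.7 kcal/mol, the 3,5-difluorophenyl member one of 19.7 kcal/mol; neither is named as the lower, since 1.0 kcal/mol is too close to call. The difference, the 3,5-difluorophenyl member's reaction energy less the 4-bromophenyl member's, is itself a reaction energy: that of a formal exchange, the 3,5-difluorophenyl member's reaction run forwards and the 4-bromophenyl member's run backwards. The step from B3LYP/def2-SVP to B3LYP-D3(BJ)/def2-SVP changes the reaction energy of the 4-bromophenyl member by +6.9 kcal/mol and that of the 3,5-difluorophenyl member by +7.0 kcal/mol; the difference was -1.1 kcal/mol and becomes -1.0 kcal/mol: a change of 0.1 kcal/mol. In this class, where 64 pairs of 51 reactions are counted, the median sizes are 6.9 kcal/mol for the shift of a reaction energy and 0.6 kcal/mol for the change of a difference; in eight pairs out of ten the change stays at 1.0 kcal/mol or less; for the 53 pairs that can be ranked at B3LYP/def2-SVP, the ranking at B3LYP-D3(BJ)/def2-SVP is the same in 49, reversed in none and too close to call in 4; this pair is part of that count. If a further pair from the class is to be judged, the difference at B3LYP/def2-SVP serves as the estimate at B3LYP-D3(BJ)/def2-SVP, to within 1.0 kcal/mol eight times out of ten; the lower member stays the lower in 49 of 53 pairs that can be ranked; for a single reaction energy the median shift is 6.9 kcal/mol, two times the difference's 0.6 kcal/mol or more; agreement between the two settings is counted; the accuracy of either level is a separate matter. Carried over unchanged, this pair's difference would be off by 0.1 kcal/mol, within the 1.0 kcal/mol allowed; the 3,5-difluorophenyl member lies lower at B3LYP/def2-SVP, while at B3LYP-D3(BJ)/def2-SVP no lower member can be named.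

How often such an estimate holds was counted on some computed cases of the class; for further cases it may hold less often.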